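Which groups sit on or next to the reacting atoms of `CC(=O)c1ccc([C:3]#[N+:1][CH-:4][C:9](C(F)(F)F)=[CH2:2])cc1>>CC(=O)c1ccc([C:3]2=[N:1][CH:4]=[C:9](C(F)(F)F)[CH2:2]2)cc1`? C3 carries a benzene ring, and that ring has an acetyl group para to C3. C9 carries a trifluoromethyl group and is joined to C4 and, by a double bond, to C2, a methylene end. C4 bears one hydrogen.

As drawn, from left to right, this step is a 1,5-electrocyclisation of a C-vinyl nitrile ylide.

What is the reactant as drawn? It is an open chain that runs C3, N1, C4, C9, C2. C3 is triply bonded to N1, which bears a positive formal charge, and C4 beside it bears a negative formal charge. The chain ends are C3 and C2.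

Which bonds change between the two sides? C3-C2 forms, joining the two chain ends. C9-C2 drops to a single bond, and C4-C9 rises to a double bond. C3-N1 is drawn triple on the left and double on the right.

What is new in the product? A neutral five-membered ring, closed by that new bond. C3 now bears the benzene ring, N1 and C2, and C2 is a ring methylene between C3 and C9. The formal charges on N1 and C4 are gone.

Both barriers are electronic energies in the gas phase, counted from the reactant at its lowest located minimum, on geometries from B3LYP-D3(BJ)/def2-SVP.

Between B3LYP-D3(BJ)/def2-SVP and ωB97M-V/def2-TZVP this step's barrier moves by -4.3 kcal/mol: from 13.1 kcal/mol to 8.8 kcal/mol. Over 145 steps of the class, computed alike, that change has a median of -2.7 kcal/mol; its middle eight tenths run from -3.6 kcal/mol to -2.0 kcal/mol: this step lies under the lower end of that span. The class's median added to the barrier at B3LYP-D3(BJ)/def2-SVP estimates the barrier at ωB97M-V/def2-TZVP for a next step computed alike, 0.9 kcal/mol being the allowance: of the steps counted, eight of ten or more bear that out. The bare distance between this step's two barriers is 4.3 kcal/mol; the sum comes to 10.4 kcal/mol with the median, 1.6 kcal/mol away: outside the allowance. This step does not belong to the 145 steps counted.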